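Look at what sits on the reacting atoms in `[NH:5]=[NH:8].C[C:1](C1CCC1)=[O:9]>>C[C@H:1](C1CCC1)[OH:9].[N:5]#[N:8]`. H5 sits on N5 and H8 on N8, one hydrogen to each nitrogen. The carbonyl carbon C1 carries a methyl group and a cyclobutyl group, and O9 is double-bonded to C1. As drawn, from left to right, this step is a transfer of two hydrogens from cis-diimide to a carbonyl group. Two bonds form, H5-C1 and H8-O9, and two break, H5-N5 and N8-H8. The ketone `CC(=O)C1CCC1` ends as the alcohol `C[C@@H](O)C1CCC1`, and `N=N` leaves as `N#N`.

One saddle point stands between the two sides. How high is it? Does the answer change with the kind of energy, and with the place where the count begins?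

Unless something else is named, an energy here is an electronic energy at ωB97M-V/def2-TZVP on geometries from B3LYP-D3(BJ)/def2-SVP in the gas phase, and a barrier is counted from the separated molecules. Counted that way, the step has a 4.9 kcal/mol barrier in electronic energy above the separated molecules at ωB97M-V/def2-TZVP//B3LYP-D3(BJ)/def2-SVP in the gas phase.

Now the vibrations come in, one correction at a time. Zero-point energy comes first, and the climb stands as a 4.1 kcal/mol barrier in electronic energy with zero-point energy above the separated molecules at ωB97M-V/def2-TZVP//B3LYP-D3(BJ)/def2-SVP in the gas phase. Enthalpy comes next, with a 2.9 kcal/mol barrier in enthalpy above the separated molecules at ωB97M-V/def2-TZVP//B3LYP-D3(BJ)/def2-SVP in the gas phase. Free energy then brings a 15.7 kcal/mol barrier in free energy (harmonic, 1 atm) above the separated molecules at ωB97M-V/def2-TZVP//B3LYP-D3(BJ)/def2-SVP in the gas phase.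

The treatment of low modes after Grimme gives each vibration an entropy between that of a harmonic oscillator and that of a free rotor, closer to the rotor the softer the vibration, and leaves zero-point energy and enthalpy harmonic. With that treatment the step shows a 15.7 kcal/mol barrier in free energy (low modes after Grimme, 1 atm) above the separated molecules at ωB97M-V/def2-TZVP//B3LYP-D3(BJ)/def2-SVP in the gas phase. The standard state is the last thing to vary. The harmonic treatment gives a 13.8 kcal/mol barrier in free energy (harmonic, 1 M) above the separated molecules at ωB97M-V/def2-TZVP//B3LYP-D3(BJ)/def2-SVP in the gas phase. The low-mode treatment gives a 13.8 kcal/mol barrier in free energy (low modes after Grimme, 1 M) above the separated molecules at ωB97M-V/def2-TZVP//B3LYP-D3(BJ)/def2-SVP in the gas phase.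

So far every count has begun at the separated molecules. The two partners can also be taken together as a complex, and the count can begin there. From that complex the step has a 10.1 kcal/mol barrier in electronic energy above the complex of the two partners at ωB97M-V/def2-TZVP//B3LYP-D3(BJ)/def2-SVP in the gas phase. Turning to free energy, the same complex gives a 10.4 kcal/mol barrier in free energy (harmonic, 1 atm) above the complex of the two partners at ωB97M-V/def2-TZVP//B3LYP-D3(BJ)/def2-SVP in the gas phase. Low modes after Grimme give a 9.4 kcal/mol barrier in free energy (low modes after Grimme, 1 atm) above the complex of the two partners at ωB97M-V/def2-TZVP//B3LYP-D3(BJ)/def2-SVP in the gas phase.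

How far apart do the two zeros lie? Counted from the complex of the two partners the barrier in electronic energy at B3LYP-D3(BJ)/def2-SVP in the gas phase is 8.8 kcal/mol higher than counted from the separated molecules. One caution: in a basis of this size each partner borrows the other's basis functions once the two are close, which lowers the complex and the transition state by a few kcal/mol against the separated molecules (basis-set superposition).

Last comes where the step leads. The path has a reaction energy of -61.5 kcal/mol in electronic energy between the minima at the two ends of the path at ωB97M-V/def2-TZVP//B3LYP-D3(BJ)/def2-SVP in the gas phase. It also has a reaction energy of -55.1 kcal/mol in electronic energy between the minima at the two ends of the path at B3LYP-D3(BJ)/def2-SVP in the gas phase.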